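`Brc1ccc([C:1]#[N+:3][CH2-:9])cc1.CCN(C)[C:6]#[N:4]`

The bonds to be made are C1-C6 and C9-N4, and the step that makes them is drawn as `Brc1ccc([C:1]#[N+:3][CH2-:9])cc1.CCN(C)[C:6]#[N:4]>>CCN(C)[C:6]1=[N:4][CH2:9][N:3]=[C:1]1c1ccc(Br)cc1`. The step drawn here, read from left to right, is a 1,3-dipolar cycloaddition of a nitrile ylide to a cyano group.

The left side holds two molecules. In the nitrile ylide, a triple bond joins C1 to N3; N3 bears a formal positive charge, and C9, the methylene end bonded to N3, bears a formal negative charge. C1 carries a benzene ring with a bromine atom para to it. The partner is a neutral molecule with a cyano group, in which C6 is triple-bonded to N4; C6 also carries an amino nitrogen substituted with one ethyl and one methyl group.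

The right side holds a single molecule with a five-membered ring of three carbon atoms and two nitrogen atoms. C1-C6 is a new single bond, joining the former ylide carbon to the former cyano carbon. C9-N4 is a new single bond, joining the methylene carbon to the former cyano nitrogen. The drawing shows no pair of bonded atoms coming apart. C6-N4, a triple bond on the left, is a double bond on the right, and the triple bond between C1 and N3 is also drawn double on the right. N3 and C9 are formally uncharged on the right.

Energies, geometries and harmonic frequencies alike come from B3LYP-D3(BJ)/def2-SVP, gas phase; each reaction energy is the difference between the separate, relaxed molecules of the two sides: what the product side has, less what the reactant side has; in this class two molecules become one. The electronic reaction energy of this step, -67.4 kcal/mol, becomes -62.0 kcal/mol with zero-point energy: the correction amounts to +5.4 kcal/mol. Joining two molecules into one turns part of their free motion into vibrations; each vibration holds zero-point energy even at absolute zero, and the product side carries more of that energy: the surplus is the correction. Over 30,156 computed steps of every class in which two molecules become one (up to 28 non-hydrogen atoms), the median of the corrections is +4.5 kcal/mol and four in five fall between +3.4 kcal/mol and +5.6 kcal/mol; for a step whose class is not counted, that gives the rule by the count of molecules: electronic reaction energy plus 4.5 kcal/mol, margin 1.1 kcal/mol. That count is mostly of cycloadditions, though, and a whole class of any kind can lie outside its margin. In this class by itself 54 steps are counted: a median correction of +5.3 kcal/mol, with four in five from +5.0 kcal/mol to +5.9 kcal/mol; the step told here stands inside that range. On a further step of the class the estimate of the reaction energy with zero-point energy is its electronic reaction energy plus 5.3 kcal/mol, with a margin of 0.6 kcal/mol (how far that range reaches from its median: at least four in five of the counted steps stay within that margin); it is the correction's spread that the margin measures: how accurate the reaction energy is at this level is another matter. Here the rule by the count of molecules yields -62.9 kcal/mol and the calculation -62.0 kcal/mol: a gap of 0.9 kcal/mol, inside that rule's margin of 1.1 kcal/mol. Worked with the class's median, -67.4 kcal/mol plus 5.3 kcal/mol comes to -62.1 kcal/mol, which lies 0.1 kcal/mol from the computed -62.0 kcal/mol, inside the class's margin of 0.6 kcal/mol; on this step the class's rule is the closer of the two.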